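A: Start with what is drawn. The reactant is `C=COCC(=C)C1OCCO1`, with labels `C1COC([C:7]([CH2:2][O:8][CH:4]=[CH2:5])=[CH2:9])O1`. O8 links the methylene C2 to the vinyl carbon C4, and C4 is double-bonded to the terminal methylene C5. C2 is attached to C7, which carries a double bond to the methylene C9 and also bears a five-membered ring with two oxygen atoms.

B: And the product?

A: It is `[CH2:2]=[C:7]([CH2:9][CH2:5][CH:4]=[O:8])C1OCCO1`. C5-C9 forms and O8-C2 breaks. C4-O8 rises to a double bond, and C2-C7 rises to a double bond. C5-C4 drops to a single bond, and C7-C9 drops to a single bond. The reacting atoms form a ring of six atoms at the transition state, in the chair shape.

B: The acetal ring sits on C7 and is no part of that six-membered ring. What would one make of it from the structures alone?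

A: The forecaster reasoned that this group would have only a mild influence from outside the reacting ring. It reasoned that the vinyl ether end carries no substituent that could push the step toward an extreme. The path was therefore expected to run in a single stage, through one transition state and with no intermediate.

B: And the barrier?

A: The forecaster expected a value in the usual range for this family, which the group on C7 should bring down slightly.

B: The sequence of the two bonds?

A: The forecaster thought that the breaking of the carbon-oxygen bond would run ahead of carbon-carbon bond formation, since the oxygen was mistakenly taken to stabilise the positive character that would develop (the departing oxygen in fact stabilises negative, enolate-like character) and the breaking bond was thought to be the weaker kind. The group on C7 was expected to reinforce this slightly.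

B: Where would the saddle point sit?

A: The forecaster judged that the energy released by carbonyl formation would be moderate, so it expected a transition state near the middle of the path.

B: Then let us walk the path. Conventions, please.

A: For the energies, unless something else is named, an energy here is an electronic energy at B3LYP-D3(BJ)/def2-SVP in the gas phase, and a barrier is counted from the minimum at the reactant end of the path. As for bonding, the bond orders are of Wiberg's kind, in the IAO basis and the charges are IAO charges.

B: Where do C5 and C9 stand at the start of the stretch, and how is O8-C2 there?

A: 3% into the stretch of the path in which the bonds change, the electronic energy at B3LYP-D3(BJ)/def2-SVP in the gas phase stands at 11.5 kcal/mol above the minimum at the reactant end of the path; C5-C9 is 2.69 Å long (bond order 0.05), O8-C2 is 1.48 Å long (0.88).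

B: How high is the top?

A: The path's summit corresponds to a barrier in electronic energy above the minimum at the reactant end of the path at B3LYP-D3(BJ)/def2-SVP in the gas phase that comes to 25.2 kcal/mol. On the same geometries the second method yields a barrier in electronic energy above the minimum at the reactant end of the path at ωB97M-V/def2-TZVP//B3LYP-D3(BJ)/def2-SVP in the gas phase that comes to 31.2 kcal/mol.

B: Against the value put forward beforehand?

A: The blind forecast of 29.0 kcal/mol for the barrier in electronic energy above the minimum at the reactant end of the path at B3LYP-D3(BJ)/def2-SVP in the gas phase came out 3.8 kcal/mol too high.

B: And the location of that summit?

A: The transition state lies at 42% of the stretch of the path in which the bonds change. On its position, the blind forecast that the transition state would be central holds: judged by how far the bond changes have come, the transition state is central.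

B: Now look beyond the summit, again at the same two bonds.

A: 75% into the stretch of the path in which the bonds change, the electronic energy at B3LYP-D3(BJ)/def2-SVP in the gas phase stands at 11.6 kcal/mol above the minimum at the reactant end of the path; C5-C9 is 1.95 Å long (bond order 0.73), O8-C2 is 2.23 Å long (0.12).

B: Is there any pause on the way?

A: Regarding the shape of the path: the blind forecast that the path would run in one stage holds: the path has a single stage.

B: That leaves the sequence of the two bonds.

A: The calculation finds that O8-C2 is half changed at 40% of the stretch of the path in which the bonds change, and C5-C9 is half changed at 55% of that stretch. The blind forecast that O8-C2 would change before C5-C9 along the path has the numbers leaning in its favour: they put O8-C2 ahead, though not by enough on every measure for a firm call.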